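One bond has to be made and one broken in `O=[C:4](O)[CH:7](O)[CH:1]=[O:6]>>O=[C:4](O)[O:6]/[CH:1]=[CH:7]/O`: C4-O6 forms and C7-C4 breaks. A class means here the same pattern of bonds that form, break or change their order, between the same elements; its members are steps of two public data sets, computed anew.

The reactant is a chain of three carbons. C1 is an aldehyde carbon: it carries one hydrogen and is doubly bonded to O6. C7, in the middle of the chain, carries one hydrogen and a hydroxyl group, and it is singly bonded to both C1 and C4. C4 is the carbon of a carboxylic acid group, with one doubly bonded oxygen and one hydroxyl oxygen, neither of them labelled as a reacting atom. The molecule is neutral as drawn, and no atom in it bears a formal charge.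

The acid carbon C4 changes its partner: it is bound to C7 in the reactant and to O6 in the product. Its two oxygens stay on C4 as drawn. The hydroxyl group on C7 and the hydrogens on C7 and C1 also stay in place, and no bond to hydrogen changes. In the same step C1-O6 drops to a single bond and C7-C1 rises to a double bond. At the saddle point the reacting atoms C4, C7, C1 and O6 form a ring of four atoms.

The product is a monoester of carbonic acid: the new C4-O6 bond leaves C4 with three oxygens, and O6 links it to C1. The new double bond C7-C1 is drawn trans, with O6 on C1 opposite the hydroxyl group on C7, the hydroxyl end of an enol.

Both barriers are electronic energies in the gas phase, counted from the minimum at the reactant end of the path, on geometries from B3LYP-D3(BJ)/def2-SVP. This step's barrier reads 69.9 kcal/mol at M06-2X/def2-TZVP and 68.8 kcal/mol at ωB97M-V/def2-TZVP, a move by -1.1 kcal/mol. For that change the class's median is -0.4 kcal/mol over 241 steps computed alike; eight of ten lie between -1.3 kcal/mol and +0.7 kcal/mol; this step lies inside that span. A small median move, -0.4 kcal/mol: what counts on a next step of this class computed alike is the allowance, 1.1 kcal/mol around the barrier at M06-2X/def2-TZVP with the median added: it held in eight of ten or more of these steps. For this step too the sum came within the allowance: 69.5 kcal/mol, 0.7 kcal/mol from its barrier at ωB97M-V/def2-TZVP; with nothing added the two barriers lie 1.1 kcal/mol apart; this step is itself among the 241 steps counted.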